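`C[C:2](=[O:3])[C@H:4](C(F)(F)F)[SiH:6](C)C`

The reactant end of the path is a ketone: C2 carries a methyl group, a double bond to O3 and a single bond to C4. C4 in turn holds four different groups: a hydrogen, a trifluoromethyl group, C2 and Si6. Si6 itself bears one hydrogen and two methyl groups. O3 has no bond to silicon at this end. The whole change is drawn as `C[C:2](=[O:3])[C@H:4](C(F)(F)F)[SiH:6](C)C>>C/[C:2]([O:3][SiH:6](C)C)=[CH:4]\C(F)(F)F`. As drawn, from left to right, this step is a 1,3-shift of a silyl group from carbon to oxygen. On the right-hand side of that drawing, Si6 is bonded to O3, C2 and C4 share a double bond, C4 keeps its hydrogen and its trifluoromethyl group, and C2 keeps its methyl group. Si6-O3 forms and Si6-C4 breaks. C2-O3 drops to a single bond, and C4-C2 rises to a double bond. Both C4 and O3 are attached to C2 on each side of the drawing. Si6 thus changes partner from C4 to O3, the atoms at the two ends of the chain C4, C2, O3, and it keeps its hydrogen and both methyl groups.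

What the drawings leave open is where the transition state lies, how high the barrier stands and how far the bonds have changed at that point. Reading the path calls for two conventions. Throughout, barriers are counted from the minimum at the reactant end of the path; unless something else is named they are given in electronic energy, in the gas phase, at B3LYP-D3(BJ)/def2-SVP. For the bonds, charges are IAO charges and bond orders are Wiberg bond orders in the IAO basis. The path has a single stage.

Where does the transition state lie? The transition state lies at 54% of the stretch of the path in which the bonds change. Which lengths and which energy go with Si6-O3 and Si6-C4 at that place? At 54% of the stretch of the path in which the bonds change the electronic energy at B3LYP-D3(BJ)/def2-SVP in the gas phase is 28.8 kcal/mol above the minimum at the reactant end of the path, with Si6-O3 at 1.99 Å (bond order 0.42), Si6-C4 at 2.28 Å (0.37). How high is the barrier of the step? The calculation assigns the step a 28.8 kcal/mol barrier in electronic energy above the minimum at the reactant end of the path at B3LYP-D3(BJ)/def2-SVP in the gas phase. Beside it stands a 26.5 kcal/mol barrier in electronic energy above the minimum at the reactant end of the path at ωB97M-V/def2-TZVP//B3LYP-D3(BJ)/def2-SVP in the gas phase. How far have the forming and breaking bonds changed at the transition state? The two forming and breaking bonds have made 54% of their change in bond order at the transition state, on average: by that measure (under 40% early, over 60% late) it is central; where it lies on the way, in per cent of the stretch, is another measure.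

The atoms to watch from here on remain Si6, O3 and C4. At 100% of the stretch of the path in which the bonds change the electronic energy at B3LYP-D3(BJ)/def2-SVP in the gas phase is 11.7 kcal/mol above the minimum at the reactant end of the path, with Si6-O3 at 1.77 Å (bond order 0.69), Si6-C4 at 2.71 Å (0.03). At 100% of that stretch the path is not yet at its end: the energy there lies 19.5 kcal/mol above the minimum at the product end of the path. The step has a -7.8 kcal/mol reaction energy in electronic energy between the minima at the two ends of the path at B3LYP-D3(BJ)/def2-SVP in the gas phase.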